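`c1cncc([CH2:1][C:9][Cl:7])c1`

How far has H1 travelled from C1 toward C9 at the top of the barrier, and how high is that top?

I start from the drawing: `c1cncc([CH2:1][C:9][Cl:7])c1>>c1cncc(/[CH:1]=[CH:9]\[Cl:7])c1`. As drawn, from left to right, this step is a 1,2-shift of hydrogen in a singlet carbene.

I read the left side. C1 carries two hydrogens, H1 among them, and it is joined to a six-membered ring with one nitrogen. C9 has two neighbours, C1 and Cl7, and no hydrogen. Now the right side. C9 holds the former H1 and Cl7, and C1 holds one hydrogen and the ring. H1-C1 breaks. H1-C9 forms. C1-C9 rises to a double bond. Cl7-C9 is drawn single on both sides. No bond of the ring changes in the drawing.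

That leaves my questions. Where is H1 at the saddle point? How much of each bond change is done there? What happens to the bonds of C9 to its heavy neighbours? Which atom gives up electrons as H1 crosses over?

I fix the ends of the trip. The path opens with H1-C1 at 1.11 Å at the reactant end of the path. It closes with H1-C9 at 1.09 Å at the product end of the path. Now the middle. The optimised saddle point has lengths of 1.36 Å for H1-C9 and 1.29 Å for H1-C1 at the transition state. It carries a single imaginary frequency of 1140i cm-1.

Next, how much of the change is done. Charges are IAO charges and bond orders are Wiberg bond orders in the IAO basis, at B3LYP-D3(BJ)/def2-SVP. At the saddle point I read a bond order of 0.41 for H1-C9 at the transition state and a bond order of 0.49 for H1-C1. H1-C9 stands at 41% of its change in bond order. H1-C1 stands at 45% of its change in bond order. The transition state is central. The path has a single stage. I turn to the heavy atoms around C9, and there I read a bond order of 1.42 for C1-C9 at the transition state and a bond order of 1.10 for Cl7-C9.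

Now the electrons. I line up a charge of -0.27 e on C1 at the reactant end of the path with a charge of -0.15 e on C1 at the transition state. Then I line up a charge of -0.15 e on C9 at the reactant end of the path with a charge of -0.27 e on C9 at the transition state. Next comes a charge of 0.19 e on H1 at the reactant end of the path, beside a charge of 0.25 e on H1 at the transition state.

I move on to the height. Unless something else is named, an energy here is an electronic energy at ωB97M-V/def2-TZVP on geometries from B3LYP-D3(BJ)/def2-SVP in the gas phase, and a barrier is counted from the reactant at its lowest located minimum. The calculation finds a barrier of 10.9 kcal/mol in electronic energy above the reactant at its lowest located minimum at ωB97M-V/def2-TZVP//B3LYP-D3(BJ)/def2-SVP in the gas phase.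

Does a surrounding medium move that height? Going from the gas phase to the SMD (solvation model based on density) continuum model of acetonitrile at B3LYP-D3(BJ)/def2-SVP, in electronic energy, lowers the barrier, counted from the reactant at its lowest located minimum, by 2.1 kcal/mol.

Where does the step end? It ends with a reaction energy in electronic energy between the separate, relaxed molecules of the two sides at ωB97M-V/def2-TZVP//B3LYP-D3(BJ)/def2-SVP in the gas phase that comes to -59.7 kcal/mol.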